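The first reaction is `C[CH:4](O)/[CH:13]=[CH:11]\N>>C[C:4]1(O)[CH:11](N)[CH2:13]1`, and the second reaction is `C[NH:10][CH3:5].N[CH:7]=[O:9]>>C[N:10]=[CH2:5].N[CH2:7][OH:9]`.

Where does the barrier of an open-chain amino alcohol closing to a three-membered ring stand against that of dimethylamine passing hydrogens to formamide, in electronic energy and then in free energy?

Take the open chain. It is a single molecule of four carbons in a row, with no ring anywhere. One end of the chain is a methyl group, attached to C4. C4 also bears a hydroxyl group and the hydrogen H4, and its fourth bond runs to C13. C13 is joined by a double bond to C11, and C11 carries an amino group. The molecule thus has an alcohol function and an amine function, with a carbon-carbon double bond between them.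

In this step H4 moves to the neighbouring carbon: C4-H4 breaks and C13-H4 forms. In the same step C4-C11 forms, and C13-C11 drops to a single bond. That makes two bonds formed and one broken. C4, C13 and C11 are now all linked to each other, so a ring of three atoms closes.

In the product C4 bears the methyl group, the hydroxyl group and two ring carbons. C11 bears the amino group and one hydrogen. C13 has become a ring methylene, with the former H4 as one of its two hydrogens. A three-membered carbon ring now stands where the double bond stood, and one molecule has become one molecule with the same atoms rearranged. At the transition state the reacting atoms C4, H4, C13 and C11 form a ring of four atoms.

Now the second reaction. Two separate molecules stand on its left. Dimethylamine has a nitrogen, N10, that bears the hydrogen H10 and two methyl groups. One of these methyl groups is C5, and H5 is one of its three hydrogens. Formamide has a carbon, C7, joined by a double bond to O9, and C7 also bears an amino group and one hydrogen.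

Two hydrogens leave the amine and arrive on the amide. N10-H10 breaks and H10-C7 forms, which puts H10 on the carbon of the amide. C5-H5 breaks and H5-O9 forms, which puts H5 on its oxygen. C5-N10 rises to a double bond, and C7-O9 drops to a single bond. That makes two bonds formed and two broken, and each molecule keeps its own heavy atoms.

Two molecules stand on the right. The amine has become an imine: C5 is now a methylene end, doubly bound to N10, and N10 carries the remaining methyl group and no hydrogen. The amide has become aminomethanol: C7 bears the amino group, the hydroxyl group made of O9 and the former H5, and two hydrogens, one of them the former H10. At the transition state the reacting atoms H10, N10, C5, H5, O9 and C7 form a ring of six atoms.

Read next to each other, the drawings part in several ways. The first reaction builds a new carbon-carbon bond and keeps a ring in its product. The second reaction links no heavy atoms that were apart; its ring exists at the transition state alone, and both of its products are open chains. The first moves one hydrogen, the second two. In each a double bond ends as a single bond, carbon to carbon in the first reaction and carbon to oxygen in the second, and the second also ends with a new double bond between carbon and nitrogen.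

At the left of each arrow and along the changing bonds, two molecules go into the second reaction, one into the first reaction; in both a hydrogen is among the atoms whose bonds form or break.

The first reaction's barriers are counted from the minimum at the reactant end of the path, the second's from the separated molecules; all stand at ωB97M-V/def2-TZVP on geometries from B3LYP-D3(BJ)/def2-SVP in the gas phase. Temperature 298.15 K; zero-point and thermal terms from a frequency calculation at B3LYP-D3(BJ)/def2-SVP.

The barrier of the first reaction, kind by kind, in kcal/mol: 76.6 (electronic energy), 74.1 (with zero-point energy), 73.7 (enthalpy), 75.2 (free energy, harmonic, 1 atm), 74.7 (free energy, low modes after Grimme, 1 M).

The barrier of the second reaction, kind by kind, in kcal/mol: 68.2 (electronic energy), 64.9 (with zero-point energy), 64.0 (enthalpy), 76.5 (free energy, harmonic, 1 atm), 74.8 (free energy, low modes after Grimme, 1 M).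

Moving the standard state from 1 atm to 1 M lowers the free-energy barrier by 1.9 kcal/mol at 298.15 K (RT ln 24.46) where two molecules become one saddle point, as in the second reaction, and leaves it as it is where one species goes in, as in the first reaction. Apart from the standard state, the last step moves the first reaction's barrier by about -0.5 and the second's by about +0.1 kcal/mol: the low modes' treatment after Grimme.

Hydrogen moves in each drawing, and in the calculation for the open chain and for the amine with formamide, adding zero-point energy moves the second reaction's barrier by -3.3 and the first reaction's by -2.5 kcal/mol: the second reaction's step is the lower by 0.8 kcal/mol.

For the ring closure set against the hydrogen exchange between amine and amide, the calculation finds that in electronic energy the first reaction's barrier is the higher by 8.4 kcal/mol; in free energy (low modes after Grimme, 1 M) the two lie within 1.0 kcal/mol of each other: the gap has closed to within that mark.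

One drawing closes a ring of three atoms, the other passes hydrogens between two molecules. Step by step, the first reaction's barrier less the second's changes by +0.8 with zero-point energy, by +0.5 on the way to enthalpy, by -11.0 on the way to free energy and by +1.2 kcal/mol in the last step: together -8.5 kcal/mol, from +8.4 kcal/mol in electronic energy to -0.1 kcal/mol in free energy (low modes after Grimme, 1 M). Of the four steps the step to free energy moves the gap most; the step to free energy and the last step pull against each other.

With the amine and formamide on one side and the single open chain on the other, from enthalpy to free energy (harmonic, 1 atm) the second reaction's barrier shifts by +12.5 and the first reaction's by +1.5 kcal/mol; 11.0 kcal/mol lies between the two steps, and the higher one is the second reaction's.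

The open chain is one molecule on the left of its arrow and still one structure at its saddle point, with C4, H4, C13 and C11 in the ring of four atoms. Of the first reaction's step of +1.5 kcal/mol from enthalpy to free energy (harmonic, 1 atm), translation gives 0.0, rotation +0.1, the vibrations +1.4 kcal/mol.

Dimethylamine and formamide are two molecules on the left of their arrow and one structure at the saddle point, with the ring of six atoms running through H10 and H5. Of the second reaction's step of +12.5 kcal/mol from enthalpy to free energy (harmonic, 1 atm), translation gives +10.5, rotation +4.9, the vibrations -2.9 kcal/mol.

Across the one molecule and the two, of the two steps from enthalpy to free energy, the motion of whole molecules (translation and rotation) gives +15.4 in the second reaction and +0.1 kcal/mol in the first reaction: in the second reaction the vibrations give back a part of what the lost motion costs.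

For this pair, an open chain beside two partners that meet, the step from enthalpy to free energy is the higher for the reaction from two molecules, as in 100 of 100 pairs of this kind. Where two molecules must meet, the saddle point has less freedom of motion than the separate molecules; the entropy lost, times the temperature, adds to the free-energy barrier.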